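Let us begin with what the forecaster could see, and what not. It had the two reactants, `C[N:4](C)[CH:9](C)C` and `N[C:1](O)=[O:7]`, and the one product, `C[N:4](C)[C@:1](N)(O)[O:7][CH:9](C)C`. It was told which bonds change. It had no energy, no length and no bond order from any calculation.

What do you read off the drawings yourself? In the reactants N4 carries two methyl groups and the isopropyl carbon C9. C1 carries an amino group, a hydroxyl group and a double bond to O7. In the product N4-C1 is a new bond, C9-O7 is a new bond, C9-N4 is lost, and C1-O7 drops to a single bond. The reacting atoms N4, C1, O7 and C9 form a ring of four atoms at the transition state.

How did the forecast go from there? The forecaster reasoned that a four-centre exchange would offer poor orbital overlap. It reasoned that C9 would have to be handed over from the front side, and it thought this less favourable than a backside displacement. The forecaster judged C1 a weak electrophile, because it thought that the amino and hydroxyl groups both donate into it. It expected nothing in the gas phase to stabilise the charge separation arising when N4 attacks. On the other side, the forecaster thought that the secondary carbon C9 could carry some cationic character, and it expected this to take something off the barrier. The guessed barrier was therefore very high.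

And the geometry? The forecaster expected the cationic character to make both bonds to C9 long. C9-N4 should be strongly stretched, and the C9-O7 contact was expected to be slightly longer. The forecaster pictured N4-C1 as largely formed, with C9 roughly between its two partners. It concluded that the transition state would be late.

The energies are electronic energies at B3LYP-D3/TZVP in the gas phase, each side as the set optimised it, each molecule on its own: the energies and the saddle point come from the RGD1 data set, which assigned the saddle point to this reaction with a trained classifier and reports no path followed from it at a DFT level. Ours are the bond orders (Wiberg, IAO basis) and the IAO charges, at B3LYP-D3(BJ)/def2-SVP on the set's geometries.

Now look at the saddle point, one bond at a time. The optimised structure has N4-C1 measuring 1.52 Å at the transition state, with a bond order of 0.85 for N4-C1. What about the contact from C9 to oxygen? There the geometry shows C9-O7 measuring 2.25 Å. On this distance: the forecast of 2.25 Å for C9-O7 is exactly the calculated value and counts as a hit. Turn next to the bond that C9 gives up, where you find C9-N4 measuring 2.32 Å. The forecast of 2.20 Å for C9-N4 is 0.12 Å shorter than the calculated value and counts as a hit. The guess that C9-O7 would be slightly longer than C9-N4 does not hold, however: it is the shorter of the two.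

How far has each bond come? In shares of the bond-order change, N4-C1 has made 87% of its change in bond order, and C9-N4 has made 67% of its change in bond order. For the third bond, C9-O7 has made 31% of its change in bond order. At the transition state, C9-O7 is less advanced than N4-C1, and C9-N4 is further along than C9-O7 at the transition state. On average the three forming and breaking bonds stand at 62% of their change in bond order at the transition state. As to where the saddle point lies between the two sides, the blind forecast that the transition state would be late holds: the saddle point is late.

That leaves the energies. The product side comes with a reaction energy of 7.1 kcal/mol. For the back reaction the data set has a reverse barrier of 56.1 kcal/mol above the product. How high is the forward climb? The calculation gives a barrier of 63.2 kcal/mol above the separate reactants. Set against that number, the blind forecast of 70.0 kcal/mol for the barrier lies 6.8 kcal/mol over the calculated value. A second calculation, at the more reliable ωB97M-V/def2-TZVP//B3LYP-D3(BJ)/def2-SVP and with each molecule at its lowest located minimum, gives this step a forward barrier of 74.1 kcal/mol.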